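Which bonds change in `C/[N:7]=[CH:4]/[O:1][c:8]1ccc(F)cn1>>C[N:7]([CH:4]=[O:1])[c:8]1ccc(F)cn1`, and what barrier does this step have?

The step drawn here, read from left to right, is a Chapman rearrangement.

C8-N7 has to form and C8-O1 has to break: C8 passes from O1 to N7, two atoms that are both bonded to C4. In the same step, O1-C4 rises to a double bond and C4-N7 drops to a single bond. Now take the two molecules in turn. The reactant is an imidate. Its O1 is bonded to C4 and to C8, and C4 carries one hydrogen and a double bond to N7, which bears a methyl group. C8 belongs to a six-membered pyridine ring, where it stands next to the ring nitrogen, and a fluorine is attached to the ring carbon para to C8. The product is a formamide. Its N7 has three carbon partners, namely the methyl carbon, C4 and C8, and C4 now carries the hydrogen and O1 as a carbonyl oxygen.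

All barriers rest on electronic energies from B3LYP-D3(BJ)/def2-SVP; the geometries are those optimised in the gas phase, and a solvent model enters by single-point energies on them; as its zero a barrier has the reactant at its lowest located minimum. This step has a barrier of 41.1 kcal/mol in the gas phase and one of 39.8 kcal/mol in a conductor-like polarizable continuum model of toluene: a change of -1.3 kcal/mol. Looking at all 151 counted steps of this class, the same change of medium shifts the barrier by -1.1 kcal/mol in the median, and by -1.9 kcal/mol to -0.6 kcal/mol in eight of ten; this step belongs to those counted and lies within that span. If a further step of this class is in question, the barrier in the conductor-like model of toluene is estimated as the one in the gas phase less 1.1 kcal/mol, in most cases within 0.8 kcal/mol, the farthest that the span runs from its median; the margin takes up the spread of the shift: how near a continuum model comes to a real solvent is another matter; more than half of the median shift is margin here (0.8 kcal/mol of 1.1 kcal/mol): the direction carries to a further step, the size much less so. With this step's own numbers the rule reads 41.1 kcal/mol less 1.1 kcal/mol, or 40.0 kcal/mol, beside 39.8 kcal/mol computed in the conductor-like model of toluene, and that leaves 0.2 kcal/mol, inside the margin; with nothing taken off the gap would be 1.3 kcal/mol.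

How often such an estimate holds was counted on some computed cases of the class; for further cases it may hold less often.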